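What does this step's barrier come to in two kinds of calculation, and what should I allow for on a next step of its class?

Let us begin with the groups on and next to the reacting atoms, and read them straight from the drawn reaction: `O=[C:6]=[CH:4]C(F)(F)F.COC(=O)OC[CH:5]=[O:1]>>COC(=O)OC[C@@H:5]1[C@@H:4](C(F)(F)F)[C:6](=O)[O:1]1`. The step drawn here, read from left to right, is a [2+2] cycloaddition of a ketene with a carbonyl compound to a beta-lactone.

One molecule is the ketene `O=[C:6]=[CH:4]C(F)(F)F`. Its central carbon, C6, carries a double bond to its own oxygen and a double bond to C4. C4 bears one hydrogen and the trifluoromethyl group. The other molecule is the aldehyde `COC(=O)OC[CH:5]=[O:1]`. Its carbonyl carbon, C5, has a double bond to O1 and bears one hydrogen and a methylene group. That methylene carbon stands next to the reacting atoms, and its remaining heavy-atom bond goes to an oxygen of a methyl carbonate group.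

Four atoms take part in the change: C4 and C6 from the ketene, C5 and O1 from the aldehyde. Two bonds form, each between the two molecules. C4-C5 is a new carbon-carbon bond, which joins the carbon bearing the trifluoromethyl group to the aldehyde carbon. C6-O1 is a new carbon-oxygen bond, which joins the central carbon of the ketene to the aldehyde oxygen. C4-C6 drops to a single bond, and C5-O1 drops to a single bond.

The product `COC(=O)OC[C@@H:5]1[C@@H:4](C(F)(F)F)[C:6](=O)[O:1]1` holds a new four-membered ring. In that ring C6 is the lactone carbonyl carbon, and C4 and C5 are drawn as stereocentres, C4 with the trifluoromethyl group and C5 with the methylene arm that leads to the carbonate.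

Both barriers are electronic energies in the gas phase, counted from the separated molecules, on geometries from B3LYP-D3(BJ)/def2-SVP. This step's barrier reads 24.9 kcal/mol at M06-2X/def2-TZVP and 23.4 kcal/mol at ωB97M-V/def2-TZVP, a move by -1.5 kcal/mol. The 357 steps of its class computed alike show -0.9 kcal/mol in the median for that change, eight of ten between -1.3 kcal/mol and 0.0 kcal/mol: this step lies under the lower end of that span. For a next step of this class computed alike: add the class's median to the barrier at M06-2X/def2-TZVP and allow for 0.9 kcal/mol: so near the sum came to the barrier at ωB97M-V/def2-TZVP in eight of ten or more of these steps. For this step too the sum came within the allowance: 24.0 kcal/mol, 0.6 kcal/mol from its barrier at ωB97M-V/def2-TZVP.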